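`c1ccc([C:2](=[S:5])[O:6][c:3]2ccccc2)cc1`

As drawn, the central carbon C2 carries three groups: a phenyl ring, a double bond to the sulfur S5 and a single bond to the oxygen O6. The oxygen O6 carries a second phenyl ring, attached through its ring carbon C3. The reaction as drawn is `c1ccc([C:2](=[S:5])[O:6][c:3]2ccccc2)cc1>>c1ccc([C:2]([S:5][c:3]2ccccc2)=[O:6])cc1`. The step drawn here, read from left to right, is a 1,3 shift of an aryl group from oxygen to sulfur in O-aryl thiono compounds.

Reading the two sides against each other, C3-S5 forms and C3-O6 breaks, so the ring carbon C3 changes its partner from oxygen to sulfur. O6 and S5 both stand on C2, so the aryl group crosses a chain of three atoms, with C2 in the middle. O6-C2 rises to a double bond, and C2-S5 drops to a single bond. The phenyl ring on C2 stays where it is on both sides of the arrow.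

How high is the saddle point of this shift? From which starting point is that height counted? What becomes of the figure when the same geometries are taken to other levels of theory, and when a continuum solvent surrounds them?

The terms come first: the level is ωB97M-V/def2-TZVP//B3LYP-D3(BJ)/def2-SVP in the gas phase, the energies are given in electronic energy and a barrier is counted from the reactant at its lowest located minimum, unless something else is named. On that footing the step carries a barrier of 43.2 kcal/mol at ωB97M-V/def2-TZVP//B3LYP-D3(BJ)/def2-SVP in the gas phase, in electronic energy, above the reactant at its lowest located minimum.

The reactant is one molecule, and the count has two candidates for its zero: the reactant at its lowest located minimum and the minimum at the reactant end of the path. The second zero yields a barrier of 43.2 kcal/mol at ωB97M-V/def2-TZVP//B3LYP-D3(BJ)/def2-SVP in the gas phase, in electronic energy, above the minimum at the reactant end of the path.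

The next question concerns the level of theory. The barrier in electronic energy above the reactant at its lowest located minimum in the gas phase, always with the saddle point and the minima on both sides as optimised at B3LYP-D3(BJ)/def2-SVP, comes to 41.8 kcal/mol at B3LYP-D3(BJ)/def2-SVP, 39.4 kcal/mol at B3LYP-D3(BJ)/def2-TZVP, 43.5 kcal/mol at ωB97X-D/6-311+G(d,p) and 43.2 kcal/mol at ωB97M-V/def2-TZVP. Two of those values can be read as shifts from the level that produced the geometries. Set against B3LYP-D3(BJ)/def2-SVP, B3LYP-D3(BJ)/def2-TZVP//B3LYP-D3(BJ)/def2-SVP lowers the barrier, counted from the reactant at its lowest located minimum, by 2.4 kcal/mol; both barriers are in electronic energy in the gas phase. Likewise, set against B3LYP-D3(BJ)/def2-SVP, ωB97X-D/6-311+G(d,p)//B3LYP-D3(BJ)/def2-SVP raises the barrier, counted from the reactant at its lowest located minimum, by 1.7 kcal/mol; both barriers are in electronic energy in the gas phase.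

Last comes the medium, with two continuum models for each of two solvents. The barrier, counted from the reactant at its lowest located minimum, moves by 0.2 kcal/mol on the way from the gas phase into a conductor-like polarizable continuum model of acetonitrile, at B3LYP-D3(BJ)/def2-SVP, in electronic energy: the two values count as about the same. With the other model of the same solvent, the barrier, counted from the reactant at its lowest located minimum, moves by 0.1 kcal/mol on the way from the gas phase into the SMD (solvation model based on density) continuum model of acetonitrile, at B3LYP-D3(BJ)/def2-SVP, in electronic energy: the two values count as about the same. The second solvent comes next: the barrier, counted from the reactant at its lowest located minimum, moves by 0.0 kcal/mol on the way from the gas phase into a conductor-like polarizable continuum model of toluene, at B3LYP-D3(BJ)/def2-SVP, in electronic energy: the two values count as about the same. Its other model completes the set: the barrier, counted from the reactant at its lowest located minimum, moves by 0.1 kcal/mol on the way from the gas phase into the SMD (solvation model based on density) continuum model of toluene, at B3LYP-D3(BJ)/def2-SVP, in electronic energy: the two values count as about the same.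

Where does the step lead once the aryl group stands on sulfur? The shift shows a reaction energy of -11.1 kcal/mol at ωB97M-V/def2-TZVP//B3LYP-D3(BJ)/def2-SVP in the gas phase, in electronic energy, between the minima at the two ends of the path. The same step has a reaction energy of -9.3 kcal/mol at B3LYP-D3(BJ)/def2-SVP in the gas phase, in electronic energy, between the minima at the two ends of the path.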